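In `O=S(=O)(c1ccccc1)[N:2]=[N+:7]=[N-:5].O=C[CH:1]=[CH2:4]>>O=C[C@@H:1]1[N:2](S(=O)(=O)c2ccccc2)[N:7]=[N:5][CH2:4]1`, N2 of the azide carries a benzenesulfonyl group, N7 is the central nitrogen with a formal positive charge, and N5 is the terminal nitrogen with a formal negative charge. On the alkene, C1 carries a formyl group and C4 is a methylene end. The step drawn here, read from left to right, is a 1,3-dipolar cycloaddition of an azide to an alkene. Two bonds form, N2-C1 and N5-C4. C1-C4 drops to a single bond, and N2-N7 drops to a single bond. The product holds a five-membered ring made of C1, N2, N7, N5 and C4, with the benzenesulfonyl group still on N2 and the formyl group still on C1. At the saddle point the reacting atoms form a ring of five atoms, and the carbonyl group on C1 is s-cis, with its oxygen on the same side of its bond to C1 as the double bond C1-C4.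

How high does this saddle point lie? And what becomes of that height when the kind of energy changes, or the level of theory on the same geometries?

Unless something else is named, an energy here is an electronic energy at ωB97M-V/def2-TZVP on geometries from B3LYP-D3(BJ)/def2-SVP in the gas phase, and a barrier is counted from the separated molecules. The calculation gives a 19.4 kcal/mol barrier in electronic energy above the separated molecules at ωB97M-V/def2-TZVP//B3LYP-D3(BJ)/def2-SVP in the gas phase. For the same saddle point, the zero-point term leads to a 20.8 kcal/mol barrier in electronic energy with zero-point energy above the separated molecules at ωB97M-V/def2-TZVP//B3LYP-D3(BJ)/def2-SVP in the gas phase. Enthalpy comes next, with a 20.1 kcal/mol barrier in enthalpy above the separated molecules at ωB97M-V/def2-TZVP//B3LYP-D3(BJ)/def2-SVP in the gas phase. Free energy enters with a 34.2 kcal/mol barrier in free energy (harmonic, 1 atm) above the separated molecules at ωB97M-V/def2-TZVP//B3LYP-D3(BJ)/def2-SVP in the gas phase. The treatment of low modes after Grimme leads to a 34.6 kcal/mol barrier in free energy (low modes after Grimme, 1 atm) above the separated molecules at ωB97M-V/def2-TZVP//B3LYP-D3(BJ)/def2-SVP in the gas phase. A standard state fixes the concentration to which each dissolved species is referred when its free energy is stated. With a concentration as the reference, the harmonic treatment shows a 32.4 kcal/mol barrier in free energy (harmonic, 1 M) above the separated molecules at ωB97M-V/def2-TZVP//B3LYP-D3(BJ)/def2-SVP in the gas phase. The low-mode treatment on that reference shows a 32.7 kcal/mol barrier in free energy (low modes after Grimme, 1 M) above the separated molecules at ωB97M-V/def2-TZVP//B3LYP-D3(BJ)/def2-SVP in the gas phase.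

The geometries can also stay fixed while the level of the energy changes. In that comparison, on the geometries optimised at B3LYP-D3(BJ)/def2-SVP, the saddle point's and those of the minima on both sides, the barrier in electronic energy above the separated molecules in the gas phase comes to 11.3 kcal/mol at B3LYP-D3(BJ)/def2-SVP, 16.7 kcal/mol at B3LYP-D3(BJ)/def2-TZVP, 11.3 kcal/mol at PBE0-D3(BJ)/def2-SVP and 19.4 kcal/mol at ωB97M-V/def2-TZVP. Two further comparisons start from the level of the geometries. In electronic energy in the gas phase, the change from B3LYP-D3(BJ)/def2-SVP to B3LYP-D3(BJ)/def2-TZVP//B3LYP-D3(BJ)/def2-SVP raises the barrier, counted from the separated molecules, by 5.4 kcal/mol. In electronic energy in the gas phase, the change from B3LYP-D3(BJ)/def2-SVP to PBE0-D3(BJ)/def2-SVP//B3LYP-D3(BJ)/def2-SVP moves the barrier, counted from the separated molecules, by 0.0 kcal/mol, which counts as about the same.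

The step has a reaction energy in electronic energy between the minima at the two ends of the path at B3LYP-D3(BJ)/def2-SVP in the gas phase that comes to -15.7 kcal/mol. The path has a reaction energy in electronic energy between the minima at the two ends of the path at ωB97M-V/def2-TZVP//B3LYP-D3(BJ)/def2-SVP in the gas phase that comes to -20.8 kcal/mol.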